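The reaction as drawn is `COC(=O)[N-:3][N+:6](C)=[CH2:1].Cl[C:5]#[CH:4]>>COC(=O)[N:3]1[N:6](C)[CH2:1][C:5](Cl)=[CH:4]1`. As drawn, from left to right, this step is a 1,3-dipolar cycloaddition of an azomethine imine to an alkyne. In the azomethine imine `[CH2:1]=[N+:6](C)[N-:3]C(=O)OC`, N3 bears a formal negative charge and a methoxycarbonyl group, while its neighbour N6 bears a formal positive charge and a methyl group and is double-bonded to C1. C1 is a methylene end, with two hydrogens and no other group. In the alkyne `[CH:4]#[C:5]Cl`, a triple bond joins C5, which bears the chlorine, to C4, which bears one hydrogen. Two bonds form: C1-C5 joins the methylene end to the chlorine-bearing carbon, and N3-C4 joins the negatively charged nitrogen to the hydrogen-bearing carbon. C1-N6 drops to a single bond, and C5-C4, triple in the alkyne, is a double bond in the product. The product `COC(=O)[N:3]1[CH:4]=[C:5](Cl)[CH2:1][N:6]1C` is a five-membered ring of N3, N6, C1, C5 and C4, and neither nitrogen carries a formal charge. A barrier is counted from the separated molecules; all barriers rest on electronic energies from B3LYP-D3(BJ)/def2-SVP; no structure was relaxed in a solvent model: each such model acts on the gas-phase geometries as they are. This step's barrier is 5.2 kcal/mol in the gas phase and 6.9 kcal/mol in a conductor-like polarizable continuum model of toluene; that makes a shift of +1.7 kcal/mol. In the class as counted, 187 steps, the same change of medium shifts the barrier by +1.7 kcal/mol in the median, and by +1.0 kcal/mol to +3.0 kcal/mol in eight of ten; this step, itself counted, lies within that span. If a further step of this class is in question, the barrier in the conductor-like model of toluene is estimated as the one in the gas phase plus 1.7 kcal/mol; the margin that goes with the estimate is 1.3 kcal/mol, the farthest that the span runs from its median; that margin is on the change of medium alone; with 1.3 kcal/mol of margin on 1.7 kcal/mol, eight cases of ten share the sign of the shift, while its size runs from +1.0 kcal/mol to +3.0 kcal/mol. Put to this step, the rule gives 5.2 kcal/mol plus 1.7 kcal/mol, or 6.9 kcal/mol: to the tenth the barrier computed in the conductor-like model of toluene; had nothing been added, 1.7 kcal/mol would lie between the two.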